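Look at the reactant `C/[C:4]([CH:2]=[C:9]=N)=[CH:6]/N` with me and read off what sits where. C4 carries a methyl group and is drawn with a double bond to C6, and C6 bears an amino group. On the other side C4 is singly bonded to C2, and C2 is drawn with a double bond to C9. C9 in turn is doubly bonded to a terminal nitrogen that carries one hydrogen. So you have a chain of four carbons, C6, C4, C2, C9, with a nitrogen at each end.

What has to happen to reach `[H]/N=[C:9]1\[CH:2]=[C:4](C)[CH:6]1N`? The two chain ends meet: C6-C9 forms. Then C4-C6 drops to a single bond, C4-C2 rises to a double bond, and C2-C9 drops to a single bond. The nitrogen on C9 stays doubly bonded, the amino group stays on C6, and the methyl group stays on C4. At the saddle point the reacting atoms form a ring of four atoms.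

Now you can ask the questions that matter today. How high is the climb to that saddle point? And how much does the number move when you name another level? Before any energy, fix the convention: the level is B3LYP-D3(BJ)/def2-SVP in the gas phase and the energies are given in electronic energy, unless something else is named; a barrier is counted from the minimum at the reactant end of the path.

With the climb in view, the calculation gives this: the barrier in electronic energy above the minimum at the reactant end of the path in the gas phase, always with the saddle point and the minima on both sides as optimised at B3LYP-D3(BJ)/def2-SVP, comes to 43.5 kcal/mol at B3LYP-D3(BJ)/def2-SVP, 43.7 kcal/mol at B3LYP/def2-SVP and 45.7 kcal/mol at M06-2X/def2-TZVP.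

What about the energy between the two ends? At the geometry's own level the calculation gives a reaction energy in electronic energy between the minima at the two ends of the path at B3LYP-D3(BJ)/def2-SVP in the gas phase that comes to 3.0 kcal/mol. Next you find a reaction energy in electronic energy between the minima at the two ends of the path at B3LYP/def2-SVP//B3LYP-D3(BJ)/def2-SVP in the gas phase that comes to 2.7 kcal/mol. The third value from the calculation is a reaction energy in electronic energy between the minima at the two ends of the path at M06-2X/def2-TZVP//B3LYP-D3(BJ)/def2-SVP in the gas phase that comes to 2.0 kcal/mol.

Now the shifts of the barrier, in the same order of levels. By the calculation, set against B3LYP-D3(BJ)/def2-SVP, B3LYP/def2-SVP//B3LYP-D3(BJ)/def2-SVP moves the barrier, counted from the minimum at the reactant end of the path, by 0.2 kcal/mol, which counts as about the same, both in electronic energy in the gas phase. By the same calculation, set against B3LYP-D3(BJ)/def2-SVP, M06-2X/def2-TZVP//B3LYP-D3(BJ)/def2-SVP raises the barrier, counted from the minimum at the reactant end of the path, by 2.2 kcal/mol, both in electronic energy in the gas phase.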